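`C[C-:9](C)[N+:8]#[CH:1].C[N:4]=[CH2:2]`

Both reactions share one partner, `[CH2:2]=[N:4]C`. In it, C2 is a methylene end and N4 carries a methyl group, with a double bond between the two atoms. Both also share the reacting frame of the second molecule: C9 bears two methyl groups and a formal negative charge, and it is joined to N8, which bears a formal positive charge and is triply bonded to C1.

The hydrogen member is drawn as `C[C-:9](C)[N+:8]#[CH:1].C[N:4]=[CH2:2]>>C[C:9]1(C)[N:8]=[CH:1][CH2:2][N:4]1C`. Two bonds form in the same step, C1-C2 and C9-N4, while C1-N8 drops to a double bond and C2-N4 drops to a single bond. The product `CN1CC=NC1(C)C` holds a five-membered ring.

What differs between the two reactions? Only the group on C1, which is hydrogen in one member and phenyl in the other. The phenyl member starts from `C[C-:9](C)[N+:8]#[C:1]c1ccccc1`. The change therefore sits directly on an atom that gains a bond, and C9, the carbon of the second new bond, lies two bonds away from it.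

Two questions are open. What does the phenyl group do to the barrier? And what do the two transition states look like, bond by bond?

The barrier comes first, and the energies need a common footing: the level is ωB97M-V/def2-TZVP//B3LYP-D3(BJ)/def2-SVP in the gas phase, the energies are given in electronic energy and a barrier is counted from the separated molecules, unless something else is named. For this pair, going from the hydrogen member to the phenyl member lowers the barrier in electronic energy above the separated molecules at ωB97M-V/def2-TZVP//B3LYP-D3(BJ)/def2-SVP in the gas phase by 1.2 kcal/mol, from 2.7 kcal/mol to 1.5 kcal/mol.

Now the transition states, where one convention applies: the bond orders are of Wiberg's kind, in the IAO basis, at B3LYP-D3(BJ)/def2-SVP. The bond to ask about now is C1-C2, which forms at the atom carrying the group. The optimised structures have C1-C2 measuring 2.25 Å at the transition state of the hydrogen member, and then C1-C2 measuring 2.28 Å at the transition state of the phenyl member.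

What of the bond at the far end of the frame, C9-N4? There, C9-N4 at the transition state of the hydrogen member, 2.44 Å, is shorter than that bond at the transition state of the phenyl member, 2.49 Å.

How far have the forming bonds come, and how evenly do they change? The two members are about the same in the mean share of their change in bond order that the two forming bonds have made and the synchronicity, all at the transition state. As for the position of the saddle point on the path, the transition state is early in both members.

Where does each step end, once the ring has closed and the product has relaxed? In the calculation, the reaction energy in electronic energy between the separate, relaxed molecules of the two sides at ωB97M-V/def2-TZVP//B3LYP-D3(BJ)/def2-SVP in the gas phase for the hydrogen member, -68.4 kcal/mol, is higher than that for the phenyl member, -70.6 kcal/mol.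

The method that supplied the geometries has barriers of its own: the barrier in electronic energy above the separated molecules at B3LYP-D3(BJ)/def2-SVP in the gas phase for the hydrogen member, 0.1 kcal/mol, is higher than that for the phenyl member, -1.6 kcal/mol.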